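Which bonds have to be made and broken in `N#Cc1cccc([C:3]#[N+:4][CH2-:5])c1.CN(C)C(=O)[C:6]#[N:7]>>CN(C)C(=O)[C:6]1=[N:7][CH2:5][N:4]=[C:3]1c1cccc(C#N)c1`, and what stands on each side of it?

Two bonds have to be made, C3-C6 and C5-N7, and two triple bonds each have to give up one of their three links: C6-N7 and the one joining C3 to N4.

The step drawn here, read from left to right, is a 1,3-dipolar cycloaddition of a nitrile ylide to a cyano group.

On the left stand two molecules. In the first, a benzene ring carries a cyano group and, meta to it, the ylide chain: C3 is bonded to the ring and triply bonded to N4, N4 carries a formal positive charge and a single bond to C5, and C5 is a methylene end with a formal negative charge. In the second, a carbonyl carbon bears a dimethylamino group and the cyano group whose carbon is C6 and whose nitrogen is N7. On that side, N7 has C6 as its one neighbour.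

On the right stands one neutral molecule, and it contains a five-membered ring of three carbons and two nitrogens. In this ring, C3 is joined to C6 by the new single bond and doubly bonded to N4, C6-N7 is a double bond, and C5 links N4 to N7 through two single bonds. The product carries no formal charges. Of the four atoms that take up the new bonds, C3 bears the aryl ring, C6 bears the amide carbonyl carbon, C5 bears two hydrogens, and N7 bears nothing further.

Reaction energies are differences between the separate, relaxed molecules of the two sides; one set of geometries, optimised at B3LYP-D3(BJ)/def2-SVP, serves both levels; all energies are electronic energies in the gas phase.

From B3LYP/def2-SVP to B3LYP-D3(BJ)/def2-SVP this step's reaction energy goes from -57.4 kcal/mol to -64.7 kcal/mol: the reaction energy shifts by -7.3 kcal/mol.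

In this class, with 54 steps counted, shifts run from -8.5 kcal/mol to -5.1 kcal/mol in eight cases of ten, with a median of -6.7 kcal/mol; this step, one of those counted, lies inside that span.

For a further step of this class, the reaction energy at B3LYP-D3(BJ)/def2-SVP is estimated as the one at B3LYP/def2-SVP less 6.7 kcal/mol, usually to within 1.8 kcal/mol, as far as that span reaches from the median; it is the shift's spread that the margin measures: how near either level comes to the true value is another matter.

This step by the rule: -57.4 kcal/mol less 6.7 kcal/mol comes to -64.1 kcal/mol; at B3LYP-D3(BJ)/def2-SVP the calculation gives -64.7 kcal/mol, a gap of 0.6 kcal/mol, inside the margin; if the 6.7 kcal/mol is left out, the gap comes to 7.3 kcal/mol.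

How often such an estimate holds was counted on some computed cases of the class; for further cases it may hold less often.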